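The reactant `[CH2:8]=[CH:1]/[CH:4]=[CH:6]\[CH2:2]C1OCCO1` carries a five-membered ring with two oxygen atoms, and the ring carbon between those oxygens is joined to C2. C2 is a saturated carbon that bears the migrating hydrogen H2 and is bonded to C6. From C6 a chain of four carbons runs on through C4 and C1 to the terminal methylene carbon C8, with double bonds drawn between C6 and C4 and between C1 and C8. The double bond between C6 and C4 is drawn cis, which puts C2 and C1 on the same side of it. In the product `[CH3:8]/[CH:1]=[CH:4]\[CH:6]=[CH:2]/C1OCCO1` the hydrogen has moved to the other end of the chain. H2-C2 breaks and H2-C8 forms. C2-C6 rises to a double bond, as does C4-C1. C6-C4 drops to a single bond, and so does C1-C8. C8 ends as a methyl carbon, and C2 becomes the end of the new diene next to the oxygen-bearing ring.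

From these structures the forecaster reasoned that H2 and the five carbons would make up a closed cyclic array. It reasoned that the cis double bond should let the hydrogen be handed from C2 to C8 within that array. The forecaster thought that the ring substituent on C2 would ease the loss of the hydrogen somewhat, and that it would not alter the nature of the step. The forecaster judged that the hydrogen should lie roughly midway between its two carbons at the top of the path, so that the transition state would be central. The forecaster argued that breaking and making would be coupled in a single transition state, so that neither bond change should come before the other. The path was expected to run in one stage with no plateau on the way.

Following the path needs two conventions. On energies, unless something else is named, an energy here is an electronic energy at B3LYP-D3(BJ)/def2-SVP in the gas phase, and a barrier is counted from the minimum at the reactant end of the path. On the bonds, bond orders are Wiberg bond orders in the IAO basis.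

The place to look on the reactant side of the summit is the hydrogen and its distances to the two carbons: at 25% of the stretch of the path in which the bonds change the electronic energy at B3LYP-D3(BJ)/def2-SVP in the gas phase is 24.0 kcal/mol above the minimum at the reactant end of the path, with H2-C8 at 1.79 Å (bond order 0.12), H2-C2 at 1.13 Å (0.80). The next question is where the top of the path stands. In the calculation the transition state comes at 49% of the stretch of the path in which the bonds change, and H2-C2 and H2-C8 are about equally far along at the transition state. As to this location, the blind forecast that the transition state would be central holds: judged by how far the bond changes have come, the transition state is central. The summit corresponds to a 35.2 kcal/mol barrier in electronic energy above the minimum at the reactant end of the path at B3LYP-D3(BJ)/def2-SVP in the gas phase. A single-point energy on the same geometry yields a 39.4 kcal/mol barrier in electronic energy above the minimum at the reactant end of the path at ωB97M-V/def2-TZVP//B3LYP-D3(BJ)/def2-SVP in the gas phase. For the height, the blind forecast of 34.0 kcal/mol for the barrier in electronic energy above the minimum at the reactant end of the path at B3LYP-D3(BJ)/def2-SVP in the gas phase lies 1.2 kcal/mol under the calculated value and counts as a hit.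

Beyond the summit the same two distances are again what to look at: at 77% of the stretch of the path in which the bonds change the electronic energy at B3LYP-D3(BJ)/def2-SVP in the gas phase is 24.6 kcal/mol above the minimum at the reactant end of the path, with H2-C8 at 1.13 Å (bond order 0.84), H2-C2 at 1.86 Å (0.10). How do the two bonds to H2 stand relative to each other along the way? The computed path shows that H2-C2 is half changed at 48% of the stretch of the path in which the bonds change, and that H2-C8 is half changed at 49% of that stretch. Concerning the sequence, the blind forecast that the two bonds would change together along the path is left without a verdict here. The forecast that the path would run in one stage holds: along the path the bonds change in one stage.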